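Which bonds have to be made and broken in this step, `C[C:8]#[N+:5][O-:4].C/[CH:6]=[N:9]/c1ccc(Cl)cc1>>C[C:8]1=[N:5][O:4][C@H:6](C)[N:9]1c1ccc(Cl)cc1`?

The step drawn here, read from left to right, is a 1,3-dipolar cycloaddition of a nitrile oxide to an imine. Two bonds form, C8-N9 and O4-C6, and each joins an atom of one starting molecule to an atom of the other. None of the drawn bonds is lost outright: C8-N5 is triple on the left and double on the right, and N9-C6 is double on the left and single on the right.

The nitrile oxide `C[C:8]#[N+:5][O-:4]` brings a chain of three reacting atoms. C8 carries a methyl group, N5 bears a formal positive charge, and O4 bears a formal negative charge. The imine `C/[CH:6]=[N:9]/c1ccc(Cl)cc1` brings two reacting atoms. C6 carries a methyl group and one hydrogen, while N9 carries a phenyl ring with a chlorine para to the nitrogen. That methyl group and that ring are drawn trans across the double bond.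

The product `C[C:8]1=[N:5][O:4][C@H:6](C)[N:9]1c1ccc(Cl)cc1` is one neutral molecule built on a five-membered ring, which runs C8, N5, O4, C6, N9 and back to C8. Its C8 is bonded to a methyl group, N5 and N9. Its N9 is bonded to three carbons: C8, C6 and the phenyl ring. Its C6 is a stereocentre bearing O4, N9, a methyl group and a hydrogen, drawn with one defined configuration.

Reaction energies are differences between the separate, relaxed molecules of the two sides; both levels are run on one set of geometries, from B3LYP-D3(BJ)/def2-SVP; the energies are electronic, in the gas phase. The reaction energy of this step is -39.2 kcal/mol at B3LYP-D3(BJ)/def2-SVP, -43.7 kcal/mol at ωB97M-V/def2-TZVP: the reaction energy shifts by -4.5 kcal/mol. Within the class, over 74 counted steps, the shift has its median at -4.7 kcal/mol; -6.1 kcal/mol to -3.9 kcal/mol holds eight of ten; this step is among those counted and lies inside that span. On a further step of the class, the class's rule gives that step's reaction energy at ωB97M-V/def2-TZVP as the one at B3LYP-D3(BJ)/def2-SVP less 4.7 kcal/mol, with a margin of 1.4 kcal/mol, as far as that span reaches from the median; it is the shift's spread that the margin measures: how near either level comes to the true value is another matter. Worked on this step, -39.2 kcal/mol less 4.7 kcal/mol makes -43.9 kcal/mol, against -43.7 kcal/mol at ωB97M-V/def2-TZVP; the difference, 0.2 kcal/mol, is inside the margin.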